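What becomes of this small amino aldehyde when one molecule reacts on its own, and which bonds change?

Start from the drawing, `CC(N)([CH:9]=[O:5])[CH3:8]>>CC1(N)[CH:9]([OH:5])[CH2:8]1`. One carbon bears four groups: an amino group, an unlabelled methyl group, the methyl carbon C8 and the aldehyde carbon C9. C9 is double-bonded to O5 and carries one hydrogen of its own. C8 carries three hydrogens, and H8 is one of them. C8 and C9 are bonded to that shared carbon and not to each other, and the amino group sits on the neighbour of both.

The class of this step gathers steps that start from one molecule, drawn from two public data sets and recomputed at one level, in each of which, as here, a carbon-carbon bond forms, a hydrogen-oxygen bond forms, a carbon-hydrogen bond breaks and a carbon-oxygen double bond becomes a single bond. Of a structure only the changing bonds, and which of them have an atom in common, decide on membership; 10 non-hydrogen atoms is the largest member's size.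

Now the named atoms. C8-H8 breaks and O5-H8 forms, and C8-C9 forms between the two carbons that share a neighbour, while C9-O5 drops to a single bond. At the saddle point, C8, C9, O5 and H8 make up a ring of four atoms. The product is a cyclopropanol with a new three-membered carbon ring, closed by C8-C9: C9 now bears a hydroxyl group and one hydrogen, and C8 bears two hydrogens.

One level throughout, B3LYP-D3(BJ)/def2-SVP, gas phase, geometries and harmonic frequencies included; in this class one molecule passes through the saddle point; each barrier is taken from the minimum at the reactant end of the path. Zero-point energy is what a molecule's vibrations keep at absolute zero; a barrier takes in its change from starting point to saddle point. The electronic barrier of this step, 89.5 kcal/mol, becomes 85.9 kcal/mol with zero-point energy: the correction amounts to -3.6 kcal/mol. 96 steps of the class are counted: their median correction is -3.5 kcal/mol, and four of five run from -4.5 kcal/mol to -2.6 kcal/mol; this step's correction lies inside that range. The rule to carry over: electronic barrier less 3.5 kcal/mol gives the barrier with zero-point energy, within 1.0 kcal/mol for at least four in five counted steps. What the median correction gives here, 86.0 kcal/mol, misses the computed 85.9 kcal/mol by 0.1 kcal/mol: inside the margin.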